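`C[C:3]([CH:7]=[CH2:6])=[CH2:4].N#C[C:8]#[CH:5]>>C[C:3]1=[CH:7][CH2:6][C:8](C#N)=[CH:5][CH2:4]1`

`c1ccc([C:3]([CH:7]=[CH2:6])=[CH2:4])cc1.N#C[C:8]#[CH:5]>>N#C[C:8]1=[CH:5][CH2:4][C:3](c2ccccc2)=[CH:7][CH2:6]1`

The two reactions drawn here belong to one class: read from left to right, each is a Diels-Alder reaction with an alkyne as the dienophile.

The methyl member has a methyl group on C3 and the phenyl member has a phenyl group on C3, joined through one ring carbon; that is the single change between the two drawings. In the methyl member the diene is isoprene. In both members the diene chain runs C4, C3, C7, C6, with double bonds C3-C4 and C6-C7. The partner in both is cyanoacetylene: a triple bond C8-C5, with the cyano group on C8 and a hydrogen on C5. Two bonds form, C6-C8 and C4-C5, and none breaks. C3-C4 and C6-C7 each drop to a single bond, C7-C3 rises to a double bond, and C8-C5 drops to a double bond. C3 takes part in neither new bond, but it is bonded directly to C4, a carbon that forms one, and it stands two bonds from C6 through C7. Each product is a six-membered ring of C3, C7, C6, C8, C5 and C4, with ring double bonds C7-C3 and C8-C5, the cyano group on C8, and the methyl or phenyl group on C3.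

A gap is called only where it is larger than 1.0 kcal/mol; for either member a barrier is the height above the separated molecules; the kind of energy and the medium stay the same throughout: electronic energy, in the gas phase; no structure is optimised anew for either level: the geometries are those of B3LYP-D3(BJ)/def2-SVP.

At M06-2X/def2-TZVP the barrier is 19.3 kcal/mol for the methyl member and 17.4 kcal/mol for the phenyl member; the gap is 1.9 kcal/mol, and the lower barrier is the phenyl member's.

At ωB97M-V/def2-TZVP one finds a barrier of 19.9 kcal/mol for the methyl member and of 18.5 kcal/mol for the phenyl member; the gap is 1.4 kcal/mol, and the lower barrier is the phenyl member's.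

Going from M06-2X/def2-TZVP to ωB97M-V/def2-TZVP, the barrier of the methyl member moves by +0.6 kcal/mol, that of the phenyl member by +1.1 kcal/mol; the phenyl member's barrier less the methyl member's makes a gap of -1.9 kcal/mol before the change and of -1.4 kcal/mol after, a move of 0.5 kcal/mol.

Over 248 counted pairs, made of 278 reactions of this class, by size, the median move is 0.4 kcal/mol for a barrier and 0.2 kcal/mol for a gap, and eight gaps of ten move by 0.4 kcal/mol or less; of the 150 pairs with a called gap at M06-2X/def2-TZVP the order is the same at ωB97M-V/def2-TZVP for 142, the other way round for none and too close to call for 8; this pair is among those counted.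

As for a further pair of this class, the gap at ωB97M-V/def2-TZVP is estimated as the gap at M06-2X/def2-TZVP, plus or minus 0.4 kcal/mol in eight cases of ten; a single barrier is another matter: its median move, 0.4 kcal/mol, is at least twice the gap's, 0.2 kcal/mol; these numbers leave aside how near either level comes to the truth.

This pair's gap moves by 0.5 kcal/mol, beyond the allowance of 0.4 kcal/mol; and the order stands: the lower barrier is the phenyl member's at M06-2X/def2-TZVP and at ωB97M-V/def2-TZVP.

How often such an estimate holds was counted on some computed cases of the class; for further cases it may hold less often.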